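In `C[C:3]#[N+:1][CH2-:6].c1csc([C:5]#[CH:4])c1>>C[C:3]1=[N:1][CH2:6][C:5](c2cccs2)=[CH:4]1`, C3 carries a methyl group and is bonded to N1, which holds the formal positive charge, and N1 is bonded to C6, a methylene end with the formal negative charge. On the alkyne, C5 carries a thiophene ring, joined through the ring carbon next to sulfur, and C4 carries a hydrogen. As drawn, from left to right, this step is a 1,3-dipolar cycloaddition of a nitrile ylide to an alkyne. Two bonds form, C3-C4 and C6-C5, so the methyl-bearing carbon ends up joined to the terminal alkyne carbon, and the methylene end to the carbon with the thiophene ring. The product holds a five-membered ring of C3, N1, C6, C5 and C4. C4-C5 and C3-N1, triple bonds as drawn on the left, are double bonds in that ring.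

The saddle point of this step and the minima on both sides were optimised at B3LYP-D3(BJ)/def2-SVP in gas phase; every other level named below is a single point on those geometries. How high is the barrier at the level of the geometry? What number does each single point give for the same saddle point, and how far does it stand from the first? What reaction energy belongs to each level?

Here the level is B3LYP-D3(BJ)/def2-SVP in the gas phase, energies are told in electronic energy and a barrier is measured from the separated molecules, save where something else is named. The geometry's own level yields a barrier of 4.7 kcal/mol in electronic energy above the separated molecules at B3LYP-D3(BJ)/def2-SVP in the gas phase. The first pair of single points brings a barrier of 9.5 kcal/mol in electronic energy above the separated molecules at B3LYP/6-31G(d)//B3LYP-D3(BJ)/def2-SVP in the gas phase, and then a barrier of 3.4 kcal/mol in electronic energy above the separated molecules at B3LYP-D3(BJ)/6-31G(d)//B3LYP-D3(BJ)/def2-SVP in the gas phase. The second pair, on the same structures, brings a barrier of 7.0 kcal/mol in electronic energy above the separated molecules at ωB97X-D/def2-SVP//B3LYP-D3(BJ)/def2-SVP in the gas phase, and then a barrier of 9.1 kcal/mol in electronic energy above the separated molecules at ωB97X-D/def2-TZVP//B3LYP-D3(BJ)/def2-SVP in the gas phase.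

Now the reaction energies, in the same order of levels. The geometry's own level has a -95.8 kcal/mol reaction energy in electronic energy between the separate, relaxed molecules of the two sides at B3LYP-D3(BJ)/def2-SVP in the gas phase. The first pair of single points comes to a -93.1 kcal/mol reaction energy in electronic energy between the separate, relaxed molecules of the two sides at B3LYP/6-31G(d)//B3LYP-D3(BJ)/def2-SVP in the gas phase, and then a -99.7 kcal/mol reaction energy in electronic energy between the separate, relaxed molecules of the two sides at B3LYP-D3(BJ)/6-31G(d)//B3LYP-D3(BJ)/def2-SVP in the gas phase. The second pair comes to a -103.4 kcal/mol reaction energy in electronic energy between the separate, relaxed molecules of the two sides at ωB97X-D/def2-SVP//B3LYP-D3(BJ)/def2-SVP in the gas phase, and then a -98.3 kcal/mol reaction energy in electronic energy between the separate, relaxed molecules of the two sides at ωB97X-D/def2-TZVP//B3LYP-D3(BJ)/def2-SVP in the gas phase.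

How far does each single point stand from the geometry's own level at the saddle point? Set against B3LYP-D3(BJ)/def2-SVP, B3LYP/6-31G(d)//B3LYP-D3(BJ)/def2-SVP raises the barrier, counted from the separated molecules, by 4.8 kcal/mol; both barriers are in electronic energy in the gas phase. For the next single point, set against B3LYP-D3(BJ)/def2-SVP, B3LYP-D3(BJ)/6-31G(d)//B3LYP-D3(BJ)/def2-SVP lowers the barrier, counted from the separated molecules, by 1.3 kcal/mol; both barriers are in electronic energy in the gas phase. Turning to the second pair, set against B3LYP-D3(BJ)/def2-SVP, ωB97X-D/def2-SVP//B3LYP-D3(BJ)/def2-SVP raises the barrier, counted from the separated molecules, by 2.3 kcal/mol; both barriers are in electronic energy in the gas phase. Finally, set against B3LYP-D3(BJ)/def2-SVP, ωB97X-D/def2-TZVP//B3LYP-D3(BJ)/def2-SVP raises the barrier, counted from the separated molecules, by 4.4 kcal/mol; both barriers are in electronic energy in the gas phase.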